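Let us start with what stands on the board. The reactant `N#CC/C=[C:2]1\[CH2:8][C:4](=O)[O:6]1` is a four-membered ring holding C2, C8, C4 and O6. C4 carries the carbonyl oxygen, C8 is a methylene group, and C2 carries an exocyclic double bond whose outer carbon holds the chain that ends in the cyano group. For the products `[CH2:8]=[C:2]=CCC#N` and `O=[C:4]=[O:6]` to appear, C8-C4 breaks and O6-C2 breaks. What remains of the ring is then shared out: C8-C2 rises to a double bond, and C4-O6 rises to a double bond.

How high would one place the saddle point from the drawing alone? The forecaster reasoned that opening the small ring and releasing carbon dioxide should push the step along. It thought that the ring oxygen, bonded to a vinylic carbon, should be harder to detach than in a saturated ring. The cyano group was expected to count for next to nothing at its distance from the reacting atoms. For the reaction energy, the forecaster argued that the cumulated double bonds of the product should take away part of the payoff, yet it still expected energy to be released.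

Now we need a convention for our energies: energies are given in electronic energy at ωB97M-V/def2-TZVP//B3LYP-D3(BJ)/def2-SVP in the gas phase, unless something else is named, and a barrier is counted from the reactant at its lowest located minimum. For this ring opening we obtain a barrier of 54.3 kcal/mol in electronic energy above the reactant at its lowest located minimum at ωB97M-V/def2-TZVP//B3LYP-D3(BJ)/def2-SVP in the gas phase. On the height of the saddle point, the blind forecast of 34.0 kcal/mol for the barrier in electronic energy above the reactant at its lowest located minimum at ωB97M-V/def2-TZVP//B3LYP-D3(BJ)/def2-SVP in the gas phase came out 20.3 kcal/mol too low. The two sides of the equation are separated by a 1.7 kcal/mol reaction energy in electronic energy between the separate, relaxed molecules of the two sides at ωB97M-V/def2-TZVP//B3LYP-D3(BJ)/def2-SVP in the gas phase. The blind forecast of -12.0 kcal/mol for the reaction energy in electronic energy between the separate, relaxed molecules of the two sides at ωB97M-V/def2-TZVP//B3LYP-D3(BJ)/def2-SVP in the gas phase came out 13.7 kcal/mol too low.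

From where do we count? The path itself ends in a minimum on the reactant side, and from there the calculation finds a barrier of 54.3 kcal/mol in electronic energy above the minimum at the reactant end of the path at ωB97M-V/def2-TZVP//B3LYP-D3(BJ)/def2-SVP in the gas phase.

Next we change the level and leave the geometries alone: keeping the structures of the saddle point and of the minima on both sides as B3LYP-D3(BJ)/def2-SVP gave them, the barrier in electronic energy above the reactant at its lowest located minimum in the gas phase is 50.8 kcal/mol at B3LYP-D3(BJ)/def2-SVP, 56.2 kcal/mol at PBE0-D3(BJ)/def2-SVP, 53.0 kcal/mol at PBE0-D3(BJ)/def2-TZVP, 57.9 kcal/mol at ωB97X-D/def2-SVP and 54.3 kcal/mol at ωB97M-V/def2-TZVP. Stated as shifts, set against B3LYP-D3(BJ)/def2-SVP, PBE0-D3(BJ)/def2-SVP//B3LYP-D3(BJ)/def2-SVP raises the barrier, counted from the reactant at its lowest located minimum, by 5.3 kcal/mol, both in electronic energy in the gas phase. With the same functional in the other basis, set against B3LYP-D3(BJ)/def2-SVP, PBE0-D3(BJ)/def2-TZVP//B3LYP-D3(BJ)/def2-SVP raises the barrier, counted from the reactant at its lowest located minimum, by 2.2 kcal/mol, both in electronic energy in the gas phase. Likewise, set against B3LYP-D3(BJ)/def2-SVP, ωB97X-D/def2-SVP//B3LYP-D3(BJ)/def2-SVP raises the barrier, counted from the reactant at its lowest located minimum, by 7.1 kcal/mol, both in electronic energy in the gas phase.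

The medium comes at the end. For acetonitrile, going from the gas phase to a conductor-like polarizable continuum model of acetonitrile at B3LYP-D3(BJ)/def2-SVP, in electronic energy, lowers the barrier, counted from the reactant at its lowest located minimum, by 3.2 kcal/mol, and going from the gas phase to the SMD (solvation model based on density) continuum model of acetonitrile at B3LYP-D3(BJ)/def2-SVP, in electronic energy, lowers the barrier, counted from the reactant at its lowest located minimum, by 2.8 kcal/mol. For toluene, going from the gas phase to a conductor-like polarizable continuum model of toluene at B3LYP-D3(BJ)/def2-SVP, in electronic energy, lowers the barrier, counted from the reactant at its lowest located minimum, by 1.7 kcal/mol, and going from the gas phase to the SMD (solvation model based on density) continuum model of toluene at B3LYP-D3(BJ)/def2-SVP, in electronic energy, lowers the barrier, counted from the reactant at its lowest located minimum, by 1.2 kcal/mol.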